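In the sulfine `C[C:3](C)=[S+:6][O-:1]`, C3 carries two methyl groups and a double bond to S6; S6 bears a formal positive charge and a single bond to O1, which bears a formal negative charge. In the alkyne `C[C:9]#[C:8]C1CCC1`, the triple bond C8-C9 has a methyl group on C9 and a cyclobutyl group, a ring of four carbons, on C8. The product side shows one neutral molecule, `C[C:3]1(C)[S:6][O:1][C:9](C)=[C:8]1C1CCC1`. The step drawn here, read from left to right, is a 1,3-dipolar cycloaddition of a sulfine (a thiocarbonyl oxide) to an alkyne. Two bonds are new on the product side: C3-C8 links the sulfine carbon to the alkyne carbon with the cyclobutyl group, and O1-C9 links the oxygen to the alkyne carbon with the methyl group. The new ring has five members, in the sequence C3, S6, O1, C9, C8, with sulfur and oxygen as neighbours. None of these five ring atoms bears a hydrogen. C3-S6 drops to a single bond, and C8-C9 is a double bond in the product, lying inside the ring. No sigma-framework atom leaves the molecule, and the formal charges on S6 and O1 are gone from the drawing. Both levels are run on one set of geometries, from B3LYP-D3(BJ)/def2-SVP; a reaction energy is the difference between the separate, relaxed molecules of the two sides; the comparison is of electronic energies in the gas phase. The reaction energy of this step is -54.2 kcal/mol at B3LYP-D3(BJ)/def2-SVP, -36.2 kcal/mol at B3LYP-D3(BJ)/def2-TZVP; the shift is +18.0 kcal/mol. Over 679 counted steps of this class, the same change of level shifts the reaction energy by +19.0 kcal/mol in the median, by +17.7 kcal/mol to +20.7 kcal/mol in eight of ten; this step is among those counted and lies inside that span. On a further step of the class, the estimate of the reaction energy at B3LYP-D3(BJ)/def2-TZVP is the value at B3LYP-D3(BJ)/def2-SVP plus 19.0 kcal/mol; the margin is 1.7 kcal/mol (how far the span above reaches from its median); that margin is on the change of level alone. On this step: -54.2 kcal/mol plus 19.0 kcal/mol gives -35.2 kcal/mol, where B3LYP-D3(BJ)/def2-TZVP gives -36.2 kcal/mol, a gap of 1.0 kcal/mol, inside the margin.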